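No bond has to be broken in this reaction, `c1ccc(C[N:4]=[N+:1]=[N-:6])cc1.FC(F)(F)[C:8]#[CH:3]>>FC(F)(F)[c:8]1[n:4](Cc2ccccc2)[n:1][n:6][cH:3]1`, and two have to be made: N4-C8 and N6-C3. The step drawn here, read from left to right, is a 1,3-dipolar cycloaddition of an azide to an alkyne. Take the left-hand partner and walk along its chain with me. The benzyl group is attached at N4, N1 stands in the middle and carries the formal positive charge, and N6 is the free end with the formal negative charge. Now the other partner. You have a triple bond between C8 and C3; C8 bears the trifluoromethyl group and C3 bears the hydrogen.

Read the labels on the right-hand side of the arrow. N4 is joined to C8, N6 is joined to C3, and N1 keeps its place between N4 and N6. In the drawn product N4 has three neighbours: N1, C8 and the benzylic carbon. N6 has two, N1 and C3. C3 still carries its hydrogen. Count round the new ring in the drawn product and you get five atoms: three nitrogens and two carbons. You will need these labels all the way along the path.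

Two conventions for what comes next. What follows is electronic energy at B3LYP-D3(BJ)/def2-SVP in the gas phase, with each barrier counted from the complex of the two partners, wherever nothing else is named. The bond orders are of Wiberg's kind, in the IAO basis and the charges are IAO charges.

Keep your eyes on two pairs of atoms, N4 with C8 and N6 with C3. What separates them on the climb? 25% of the way along the stretch of the path in which the bonds change, the electronic energy at B3LYP-D3(BJ)/def2-SVP in the gas phase lies 14.4 kcal/mol above the complex of the two partners; N4-C8 measures 2.22 Å (bond order 0.21), N6-C3 measures 2.26 Å (0.22).

Now the saddle point itself. Where does the transition state lie? The transition state comes at 32% of the stretch of the path in which the bonds change. And how far have the bonds come by that point? Judged by how far the bond changes have come at the transition state, 22% on average (under 40% early, over 60% late), the transition state is early; the per cent of the stretch says where it lies on the way, which is another measure. How high does it stand? The calculation gives a barrier of 15.0 kcal/mol at B3LYP-D3(BJ)/def2-SVP in the gas phase, in electronic energy, above the complex of the two partners. Right beside it stands a barrier of 18.9 kcal/mol at ωB97M-V/def2-TZVP//B3LYP-D3(BJ)/def2-SVP in the gas phase, in electronic energy, above the complex of the two partners. Along the path the bonds change in one stage.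

Now turn to the other side of the barrier. What do N4-C8 and N6-C3 look like there? 97% of the way along the stretch of the path in which the bonds change, the electronic energy at B3LYP-D3(BJ)/def2-SVP in the gas phase lies 54.5 kcal/mol below the complex of the two partners; N4-C8 measures 1.47 Å (bond order 1.14), N6-C3 measures 1.41 Å (1.28). At 97% of that stretch the path is not yet at its end: the energy there lies 19.3 kcal/mol above the minimum at the product end of the path. The step has a -73.8 kcal/mol reaction energy at B3LYP-D3(BJ)/def2-SVP in the gas phase, in electronic energy, between the minima at the two ends of the path.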